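In `COc1ccc(N=[C:8]=[N:6]C)cc1.[O:1]=[CH:2][OH:3]>>COc1ccc(/N=[C:8](/[NH:6]C)[O:1][CH:2]=[O:3])cc1`, the bonds to be made are N6-H3 and C8-O1, and the bond to be broken is O3-H3. The step drawn here, read from left to right, is an addition of a carboxylic acid to a carbodiimide over a ring of six, giving the O-acylisourea. H3 leaves O3 for N6, and O1, the oxygen drawn double to C2 in the acid, ends up as the link between C2 and C8. O1-C2 drops to a single bond, C2-O3 rises to a double bond, and N6-C8 drops to a single bond. In the product, C8 carries O1, N6 and the aryl nitrogen, while N6 keeps its methyl group and the methoxy-bearing ring stays as drawn.

The drawing says which atoms change partners; it gives no height for the barrier. The saddle point and the minima on both sides of it were optimised at B3LYP-D3(BJ)/def2-SVP, and every other level here is a single point on those geometries. How high is the barrier at the geometry's own level, and does the answer depend on the starting point? What do the two other levels give for the same structures, and how far does each differ from the geometry's own level?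

For what comes next, unless the sentence names something else, read every energy as electronic energy at B3LYP-D3(BJ)/def2-SVP in the gas phase and every barrier as measured from the separated molecules. For the step as drawn, the calculation finds a 0.7 kcal/mol barrier in electronic energy above the separated molecules at B3LYP-D3(BJ)/def2-SVP in the gas phase. The path also passes through a minimum where the partners are bound, and from there the step needs a 15.0 kcal/mol barrier in electronic energy above the complex of the two partners at B3LYP-D3(BJ)/def2-SVP in the gas phase. Counted from the complex of the two partners the barrier in electronic energy at B3LYP-D3(BJ)/def2-SVP in the gas phase is 14.3 kcal/mol higher than counted from the separated molecules. Keep basis-set superposition in mind: with a double-zeta basis, partners that sit close use each other's basis functions, so the complex and the saddle point both come out a few kcal/mol too low relative to the separated molecules.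

Now the other levels, each a single point on the structures just described. The first of these single points gives an 8.0 kcal/mol barrier in electronic energy above the separated molecules at M06-2X/6-311+G(d,p)//B3LYP-D3(BJ)/def2-SVP in the gas phase. The second gives a 3.7 kcal/mol barrier in electronic energy above the separated molecules at ωB97X-D/def2-SVP//B3LYP-D3(BJ)/def2-SVP in the gas phase.

How do the two sides of the equation stand against each other? The geometry's own level has a -19.6 kcal/mol reaction energy in electronic energy between the separate, relaxed molecules of the two sides at B3LYP-D3(BJ)/def2-SVP in the gas phase. The first single point has a -17.0 kcal/mol reaction energy in electronic energy between the separate, relaxed molecules of the two sides at M06-2X/6-311+G(d,p)//B3LYP-D3(BJ)/def2-SVP in the gas phase. The second has a -21.4 kcal/mol reaction energy in electronic energy between the separate, relaxed molecules of the two sides at ωB97X-D/def2-SVP//B3LYP-D3(BJ)/def2-SVP in the gas phase.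

That leaves the distance of each single-point barrier from the level of the geometry, taken in the same order. With B3LYP-D3(BJ)/def2-SVP as the reference, M06-2X/6-311+G(d,p)//B3LYP-D3(BJ)/def2-SVP gives a barrier, counted from the separated molecules, that is 7.3 kcal/mol higher, in electronic energy in the gas phase. With B3LYP-D3(BJ)/def2-SVP as the reference, ωB97X-D/def2-SVP//B3LYP-D3(BJ)/def2-SVP gives a barrier, counted from the separated molecules, that is 3.0 kcal/mol higher, in electronic energy in the gas phase.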